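Question: for the addition of `C[CH:5]=[C:4]=O` to `C/[CH:3]=[N:6]\N` that gives `CC1C(=O)N(N)C1C`, how high is the barrier at each of three levels of theory?

Answer. At the saddle point the reacting atoms C3, C5, C4 and N6 form a ring of four atoms. The labelled equation, `C[CH:5]=[C:4]=O.C/[CH:3]=[N:6]\N>>C[CH:5]1[C:4](=O)[N:6](N)[CH:3]1C`, lets the changes be read atom by atom. C5 carries a methyl group and is doubly bonded to C4, the carbon that also bears the oxygen. C3 carries a methyl group and is doubly bonded to N6, which bears the amino group. Two bonds form: C3-C5 is a new bond, and N6-C4 is a new bond. Within the ring, C5-C4 drops to a single bond, and C3-N6 drops to a single bond. The carbon-oxygen double bond on C4 is drawn unchanged on both sides of the arrow, and so is the bond from N6 to the amino nitrogen.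

What does passage through this ring cost, and how does that cost depend on the level chosen? A convention is needed before any energy: what follows is electronic energy at B3LYP-D3(BJ)/def2-SVP in the gas phase wherever nothing else is named, with each barrier counted from the separated molecules. All structures were optimised at B3LYP-D3(BJ)/def2-SVP, and the other two levels are single points on those structures. For this step the calculation finds a 24.9 kcal/mol barrier in electronic energy above the separated molecules at B3LYP-D3(BJ)/def2-SVP in the gas phase.

What does the next level give? The single points yield a 29.6 kcal/mol barrier in electronic energy above the separated molecules at M06-2X/def2-TZVP//B3LYP-D3(BJ)/def2-SVP in the gas phase. Against the geometry's own level, in electronic energy in the gas phase, the change from B3LYP-D3(BJ)/def2-SVP to M06-2X/def2-TZVP//B3LYP-D3(BJ)/def2-SVP raises the barrier, counted from the separated molecules, by 4.6 kcal/mol.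

And the remaining level? Its result is a 29.6 kcal/mol barrier in electronic energy above the separated molecules at ωB97M-V/def2-TZVP//B3LYP-D3(BJ)/def2-SVP in the gas phase. As for the shift, in electronic energy in the gas phase, the change from B3LYP-D3(BJ)/def2-SVP to ωB97M-V/def2-TZVP//B3LYP-D3(BJ)/def2-SVP raises the barrier, counted from the separated molecules, by 4.6 kcal/mol.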